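The forecaster thought at once of a four-centre swap. Read off the drawn structures alone, `NC=O` and `CC(=O)O` join to give `CC(=O)O[C@@H](N)O`, and the labelled form `C[C:1](=O)[OH:3].N[CH:8]=[O:2]>>C[C:1](=O)[O:2][C@@H:8](N)[OH:3]` shows who goes where. C1-O2 forms and O3-C8 forms, while C1-O3 breaks. O3 keeps its hydrogen throughout and ends as the hydroxyl group on C8, and C1 ends as the carbonyl carbon of an ester group. The reacting atoms C1, O3, C8 and O2 make up a ring of four atoms at the transition state.

The forecaster reasoned that the amide oxygen would be a poor nucleophile toward the acid carbon. It reasoned further that the amide nitrogen would feed electrons into its own carbonyl group, so that C8 would be a reluctant electrophile. The partial charges growing in the ring were expected to be badly paired. The tight angles of the small ring were expected to add to the cost. The methyl group on C1 was thought to help only slightly as O3 departs. From all this the forecaster expected a climb well above what a proton-assisted addition would need.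

On the geometry, the forecaster argued that O3 would have to stay near both carbons to bridge them, so that C1-O3 should be stretched yet still partly intact. The forecaster judged the new link from O3 to C8 to be the harder one to make, and it reasoned that this contact should therefore be the longer of the two. The forecaster pictured both of these bonds roughly midway in their change. It reasoned also that the product would be no deeply stabilised species, and so it expected a central saddle point.

Now to the calculation, beginning with names: partner A is `N[CH:8]=[O:2]`, which bears O2 and C8, and partner B is `C[C:1](=O)[OH:3]`, which bears C1 and O3. The optimised saddle point is a true one, with a single imaginary frequency of 543i cm-1, and the path runs in one stage. The bond that takes the hydroxyl group across comes out as O3-C8 at 1.86 Å at the transition state, against O3-C8 at 1.39 Å at the product end of the path. The blind forecast of 1.95 Å for O3-C8 at the transition state was 0.09 Å too long, which counts as a hit. The bond that lets the hydroxyl group go shows up with C1-O3 at 1.75 Å, having started from C1-O3 at 1.34 Å at the reactant end of the path. For that departing contact, the blind forecast of 1.85 Å for C1-O3 at the transition state was 0.10 Å too long, which counts as a hit. The remaining side of the ring, the ester link, is found as C1-O2 at 1.65 Å, and C1-O2 at the transition state, 1.65 Å, is shorter than C1-O3, 1.75 Å.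

How far has each bond come at that point? A word on definitions is needed here: bond orders are Wiberg bond orders in the IAO basis and charges are IAO charges, at B3LYP-D3(BJ)/def2-SVP. By that yardstick O3-C8 stands at 41% of its change in bond order at the transition state, and C1-O2 stands at 49% of its change in bond order. For the bond being given up, C1-O3 stands at 56% of its change in bond order. Over the whole set, the three forming and breaking bonds have made 49% of their change in bond order on average. The old carbonyl link of partner A is left with a bond order of 1.18 for C8-O2. As to where the saddle point lies along the way, the blind forecast that the transition state would be central holds: the saddle point is central.

A chemist will also ask which way the electrons move between the two molecules. In the optimised structure partner A has given up 0.14 e of charge at the transition state. On the travelling oxygen the computed picture has a charge of -0.45 e on O3 at the reactant end of the path and a charge of -0.58 e on O3 at the transition state.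

That leaves the height of the climb. The convention comes before the number: energies are given in electronic energy at ωB97M-V/def2-TZVP//B3LYP-D3(BJ)/def2-SVP in the gas phase, unless something else is named, and a barrier is counted from the separated molecules. The four-atom ring is reached at the price of a barrier in electronic energy above the separated molecules at ωB97M-V/def2-TZVP//B3LYP-D3(BJ)/def2-SVP in the gas phase that comes to 47.0 kcal/mol. The blind forecast of 48.0 kcal/mol for the barrier in electronic energy above the separated molecules at ωB97M-V/def2-TZVP//B3LYP-D3(BJ)/def2-SVP in the gas phase was 1.0 kcal/mol too high, which counts as a hit.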